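What happens when `CC(C)=[N+]=[N-]` meets one molecule of `O`, and how high does the path climb on the way?

That is a good question, and we can take it slowly, beginning at the reactant end of the path, where the two partners stand as drawn: `C[C:4](C)=[N+:6]=[N-:7].[OH2:9]>>C[CH:4](C)/[N:6]=[N:7]\[OH:9]`. Read the left side atom by atom. C4 carries two methyl groups and is doubly bonded to N6. N6 bears the positive formal charge and is doubly bonded to N7, which bears the negative one. The second partner is water, with O9 bonded to H9 and to one other hydrogen.

Now read the right side. C4 holds its two methyl groups, the former H9 and a single bond to N6. N6 is doubly bonded to N7, N7 is bonded to O9, and O9 keeps its other hydrogen as a hydroxyl group. Neither formal charge remains in the drawn product.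

That gives us the list of changes. Two bonds form, O9-N7 and C4-H9. One bond breaks, O9-H9. And C4-N6 drops to a single bond. So H9 moves from O9 to C4, and O9 ends up on N7.

Two conventions will serve us along the way. By bond order is meant the Wiberg bond order in the IAO basis, by charge the IAO charge. Unless something else is named, an energy here is an electronic energy at B3LYP-D3(BJ)/def2-SVP in the gas phase, and a barrier is counted from the complex of the two partners.

Keep your eye on H9, O9 and N7. In the calculation, at 26% of the stretch of the path in which the bonds change the electronic energy at B3LYP-D3(BJ)/def2-SVP in the gas phase is 33.2 kcal/mol above the complex of the two partners, with O9-N7 at 2.30 Å (bond order 0.11), C4-H9 at 1.61 Å (0.18), O9-H9 at 1.03 Å (0.70).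

Where does the transition state lie? The transition state lies at 35% of the stretch of the path in which the bonds change. How high does it stand? The climb comes out as a barrier of 42.9 kcal/mol in electronic energy above the complex of the two partners at B3LYP-D3(BJ)/def2-SVP in the gas phase. Beside that stands a barrier of 43.1 kcal/mol in electronic energy above the complex of the two partners at ωB97M-V/def2-TZVP//B3LYP-D3(BJ)/def2-SVP in the gas phase. How far have the bond changes come at that place? Judged by how far the bond changes have come, the transition state is central. And how do the bonds stand against one another there? At the transition state, O9-N7 is less advanced than C4-H9, and O9-H9 and C4-H9 are about equally far along at the transition state.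

Do the bonds change together or one after the other? C4-H9 is half changed at 33% of the stretch of the path in which the bonds change; O9-H9 is half changed at 33% of that stretch; O9-N7 is half changed at 49% of that stretch. And how many stages does the path have? The path runs in one stage.

Now look at N7 and O9 once more, and at the former H9 on C4: on the computed path, at 99% of the stretch of the path in which the bonds change the electronic energy at B3LYP-D3(BJ)/def2-SVP in the gas phase is 14.8 kcal/mol above the complex of the two partners, with O9-N7 at 1.59 Å (bond order 0.86), C4-H9 at 1.09 Å (0.90), O9-H9 at 1.95 Å (0.03). The point at 99% of that stretch is not the path's end: its energy stands 6.8 kcal/mol above the minimum at the product end of the path. The calculation gives a reaction energy of 8.0 kcal/mol in electronic energy between the minima at the two ends of the path at B3LYP-D3(BJ)/def2-SVP in the gas phase.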